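A diazo group and a ketone carbonyl stand side by side in the reactant, and a methylene group links that carbonyl to a five-membered ring: `O=[C:7]([CH:1]=[N+:2]=[N-:5])[CH2:8]c1ncco1>>[N:5]#[N:2].O=[C:7]=[CH:1][CH2:8]c1ncco1`. The step drawn here, read from left to right, is a Wolff rearrangement.

What does each reacting atom carry in the reactant? C1 bears one hydrogen and the diazo group, whose two nitrogens are N2 and N5, with the formal positive charge on N2 and the formal negative charge on N5. C7 is the carbonyl carbon, bonded to C1, to C8 and to its oxygen. C8 is the methylene carbon, with two hydrogens, and it joins C7 to the ring.

What is the ring? It has five atoms, one nitrogen and one oxygen among them, and it is an oxazole. C8 is attached at the ring carbon that stands between the nitrogen and the oxygen. None of the bonds of the ring stands among those that change.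

Which bonds break and which form? Two bonds break: C8-C7 and C1-N2. One bond forms: C8-C1. The methylene carbon, with the ring still on it, passes from C7 to C1, the carbon that gives up N2.

What comes out? Two molecules: dinitrogen, in which N2-N5 is now a triple bond, and a ketene. C7-C1 rises to a double bond, so C7 now bears its oxygen and C1 alone, and C1 bears one hydrogen and C8.

Counted from the reactant at its lowest located minimum: electronic energies, gas phase, geometries from B3LYP-D3(BJ)/def2-SVP throughout. This step's barrier reads 39.5 kcal/mol at M06-2X/def2-TZVP and 35.4 kcal/mol at ωB97M-V/def2-TZVP, a move by -4.1 kcal/mol. For that change the class's median is -4.0 kcal/mol over 101 steps computed alike; eight of ten lie between -4.3 kcal/mol and -3.7 kcal/mol; this step lies inside that span. Add the class's median to a barrier at M06-2X/def2-TZVP: in eight of ten or more of these steps the sum lay within 0.3 kcal/mol of the barrier at ωB97M-V/def2-TZVP; on a next step of the class allow for as much. This step's own sum, 35.5 kcal/mol, misses its barrier at ωB97M-V/def2-TZVP by 0.1 kcal/mol: within the allowance; taken as it is, the barrier at M06-2X/def2-TZVP misses that at ωB97M-V/def2-TZVP by 4.1 kcal/mol; this step is itself among the 101 steps counted.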